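As drawn in `O=C1CC[N+:5](=[CH2:4])[N-:9]1.CS(=O)(=O)[C:8](C)=[CH2:6]>>CS(=O)(=O)[C@@:8]1(C)[CH2:4][N:5]2CCC(=O)[N:9]2[CH2:6]1`, a methylsulfonyl group and a methyl group sit on C8, a carbonyl group stands next to N9, and C4 and C6 are methylene ends. As drawn, from left to right, this step is a 1,3-dipolar cycloaddition of an azomethine imine to an alkene. The first molecule on the left, `[CH2:4]=[N+:5]1CCC(=O)[N-:9]1`, is a five-membered ring of two adjacent nitrogens, two methylene carbons and one carbonyl carbon. In it, N5 carries a formal positive charge and a double bond to the exocyclic methylene C4, while N9 carries a formal negative charge and is bonded to the carbonyl carbon. The second molecule, `[CH2:6]=[C:8](C)S(C)(=O)=O`, is an alkene whose double bond joins C8 to the terminal methylene C6. On the right stands `C[C@:8]1(S(C)(=O)=O)[CH2:4][N:5]2CCC(=O)[N:9]2[CH2:6]1`, a bicycle of two five-membered rings that share the nitrogen-nitrogen bond. Two bonds are new on this side: C4-C8 forms between the methylene end of the azomethine imine and the substituted alkene carbon, and N9-C6 forms between the anionic nitrogen and the terminal alkene carbon. C4-N5 drops to a single bond, and so does C8-C6. Neither nitrogen carries a formal charge in the product, and C8 is drawn as a stereocentre bonded to sulfur, the methyl carbon, C4 and C6. Electronic energies in the gas phase are used throughout; one set of geometries, optimised at B3LYP-D3(BJ)/def2-SVP, serves both levels; a reaction energy is the difference between the separate, relaxed molecules of the two sides. From M06-2X/def2-TZVP to ωB97M-V/def2-TZVP this step's reaction energy goes from -43.7 kcal/mol to -46.5 kcal/mol: the reaction energy shifts by -2.8 kcal/mol. In this class, with 238 steps counted, the median shift is -2.9 kcal/mol and eight of ten fall between -3.4 kcal/mol and -2.3 kcal/mol; this step is among those counted and lies inside that span. With a further step of this class in hand, the class's rule gives that step's reaction energy at ωB97M-V/def2-TZVP as the one at M06-2X/def2-TZVP less 2.9 kcal/mol, give or take 0.6 kcal/mol (how far that span reaches from its median); the margin tells how well the one level can stand in for the other in this class, not how accurate either is. This step by the rule: -43.7 kcal/mol less 2.9 kcal/mol comes to -46.6 kcal/mol; the value computed at ωB97M-V/def2-TZVP is -46.5 kcal/mol; the difference, 0.1 kcal/mol, is inside the margin.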